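On the azide `N#CC[N:1]=[N+:6]=[N-:8]`, N1 carries a cyanomethyl group, a cyano group held on a methylene. On the alkyne `[CH:2]#[C:5]Cc1ccccc1OC`, C2 is the terminal carbon with its hydrogen, and C5 carries a methylene joined to a methoxyphenyl ring. The reaction as drawn is `N#CC[N:1]=[N+:6]=[N-:8].COc1ccccc1C[C:5]#[CH:2]>>COc1ccccc1C[c:5]1[n:8][n:6][n:1](CC#N)[cH:2]1`. N1-C2 and N8-C5 are the two new bonds, and the product `COc1ccccc1C[c:5]1[cH:2][n:1](CC#N)[n:6][n:8]1` places the cyanomethyl group on N1 of a ring that also holds C2 and C5.

As drawn, from left to right, this step is a 1,3-dipolar cycloaddition of an azide to an alkyne.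

What should this pair cost and release? The forecaster reasoned that the cyanomethyl group would only modestly activate the azide. It reasoned that the methylene spacer would leave the methoxyphenyl ring with little influence on the alkyne. Neither partner should be strongly polarized, so the barrier should sit in the range of uncatalysed additions to unactivated alkynes. The forecaster argued that strong sigma bonds would replace weaker pi bonds. That exchange should make the step strongly exothermic.

How high is the saddle point? Here the level is ωB97M-V/def2-TZVP//B3LYP-D3(BJ)/def2-SVP in the gas phase, energies are told in electronic energy and a barrier is measured from the separated molecules, save where something else is named. The calculation gives an 18.4 kcal/mol barrier at ωB97M-V/def2-TZVP//B3LYP-D3(BJ)/def2-SVP in the gas phase, in electronic energy, above the separated molecules. The blind forecast of 24.0 kcal/mol for the barrier in electronic energy above the separated molecules at ωB97M-V/def2-TZVP//B3LYP-D3(BJ)/def2-SVP in the gas phase turned out 5.6 kcal/mol too high.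

How does that figure move when the kind of energy changes? The first stop is an 18.9 kcal/mol barrier at ωB97M-V/def2-TZVP//B3LYP-D3(BJ)/def2-SVP in the gas phase, in electronic energy with zero-point energy, above the separated molecules. Next comes an 18.7 kcal/mol barrier at ωB97M-V/def2-TZVP//B3LYP-D3(BJ)/def2-SVP in the gas phase, in enthalpy, above the separated molecules.

The free energy of activation is the difference in Gibbs energy between the saddle point and the separated molecules, at a set temperature and standard state. The harmonic treatment brings a 29.8 kcal/mol barrier at ωB97M-V/def2-TZVP//B3LYP-D3(BJ)/def2-SVP in the gas phase, in free energy (harmonic, 1 atm), above the separated molecules. Its counterpart is a 27.9 kcal/mol barrier at ωB97M-V/def2-TZVP//B3LYP-D3(BJ)/def2-SVP in the gas phase, in free energy (harmonic, 1 M), above the separated molecules. The treatment of the low modes brings a 31.8 kcal/mol barrier at ωB97M-V/def2-TZVP//B3LYP-D3(BJ)/def2-SVP in the gas phase, in free energy (low modes after Grimme, 1 atm), above the separated molecules. The last kind on this ladder is a 29.9 kcal/mol barrier at ωB97M-V/def2-TZVP//B3LYP-D3(BJ)/def2-SVP in the gas phase, in free energy (low modes after Grimme, 1 M), above the separated molecules.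

What do other levels make of the same geometries? With the saddle point and the minima on both sides kept as optimised at B3LYP-D3(BJ)/def2-SVP, the barrier in electronic energy above the separated molecules in the gas phase comes to 12.7 kcal/mol at B3LYP-D3(BJ)/def2-SVP, 11.4 kcal/mol at B3LYP-D3(BJ)/6-31G(d), 15.6 kcal/mol at PBE0-D3(BJ)/def2-TZVP and 18.4 kcal/mol at ωB97M-V/def2-TZVP. Two of these levels can be set directly beside the geometry's own. Set against B3LYP-D3(BJ)/def2-SVP, B3LYP-D3(BJ)/6-31G(d)//B3LYP-D3(BJ)/def2-SVP lowers the barrier, counted from the separated molecules, by 1.3 kcal/mol; both barriers are in electronic energy in the gas phase. Set against B3LYP-D3(BJ)/def2-SVP, PBE0-D3(BJ)/def2-TZVP//B3LYP-D3(BJ)/def2-SVP raises the barrier, counted from the separated molecules, by 2.9 kcal/mol; both barriers are in electronic energy in the gas phase.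

Where does the step lead? The path delivers a reaction energy of -71.6 kcal/mol at ωB97M-V/def2-TZVP//B3LYP-D3(BJ)/def2-SVP in the gas phase, in electronic energy, between the minima at the two ends of the path. The same path has a reaction energy of -70.1 kcal/mol at B3LYP-D3(BJ)/def2-SVP in the gas phase, in electronic energy, between the minima at the two ends of the path. The step yields a reaction energy of -75.7 kcal/mol at ωB97M-V/def2-TZVP//B3LYP-D3(BJ)/def2-SVP in the gas phase, in electronic energy, between the separate, relaxed molecules of the two sides. The blind forecast of -62.0 kcal/mol for the reaction energy in electronic energy between the separate, relaxed molecules of the two sides at ωB97M-V/def2-TZVP//B3LYP-D3(BJ)/def2-SVP in the gas phase turned out 13.7 kcal/mol too high.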